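Student: When somebody quotes the barrier of this ring closure, which number do they mean?

Tutor: Start with the molecule, `c1cc([C:7](/[CH:8]=[CH:6]\[CH:9]=[CH2:5])=[O:2])ccn1`. The carbonyl carbon C7 carries a pyridyl ring on one side and a chain of four carbon atoms on the other, C8, C6, C9 and C5. The chain is drawn with two double bonds, and the one in the middle of the molecule has the cis arrangement. C5 is a terminal methylene carbon and O2 is the carbonyl oxygen. In the product, `c1cc([C:7]2=[CH:8][CH:6]=[CH:9][CH2:5][O:2]2)ccn1`, these two atoms are joined, so a six-membered ring with one oxygen has closed. C5-O2 forms. C7-O2 drops to a single bond, and so do C5-C9 and C6-C8. C8-C7 rises to a double bond, and so does C9-C6. The pyridyl ring stays on C7 throughout.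

How high is the saddle point of this step, and how does the answer depend on the kind of energy and on the place from which we count? A convention comes before any value: unless something else is named, an energy here is an electronic energy at ωB97M-V/def2-TZVP on geometries from B3LYP-D3(BJ)/def2-SVP in the gas phase, and a barrier is counted from the reactant at its lowest located minimum.

Under that convention the closure has a barrier in electronic energy above the reactant at its lowest located minimum at ωB97M-V/def2-TZVP//B3LYP-D3(BJ)/def2-SVP in the gas phase that comes to 21.8 kcal/mol.

Now we go through the kinds of energy in turn. Zero-point energy is the vibrational energy that a molecule keeps even in its lowest quantum state. For this term, going from electronic energy to electronic energy with zero-point energy at B3LYP-D3(BJ)/def2-SVP in the gas phase moves the barrier, counted from the reactant at its lowest located minimum, by 0.2 kcal/mol, which counts as about the same. With thermal terms added, going from electronic energy to enthalpy at B3LYP-D3(BJ)/def2-SVP in the gas phase moves the barrier, counted from the reactant at its lowest located minimum, by 1.0 kcal/mol, which counts as about the same. Then comes the harmonic free energy, where going from electronic energy to free energy (harmonic, 1 atm) at B3LYP-D3(BJ)/def2-SVP in the gas phase raises the barrier, counted from the reactant at its lowest located minimum, by 1.5 kcal/mol. How does the treatment of the low modes change that? With it, going from electronic energy to free energy (low modes after Grimme, 1 atm) at B3LYP-D3(BJ)/def2-SVP in the gas phase moves the barrier, counted from the reactant at its lowest located minimum, by 0.9 kcal/mol, which counts as about the same.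

What about the starting point of the count? The path that leads back from the saddle point ends in a minimum of its own. For the closure the computation yields a barrier in electronic energy above the minimum at the reactant end of the path at ωB97M-V/def2-TZVP//B3LYP-D3(BJ)/def2-SVP in the gas phase that comes to 16.6 kcal/mol.

What remains is the standard state. Here the closure shows a barrier in free energy (low modes after Grimme, 1 M) above the reactant at its lowest located minimum at ωB97M-V/def2-TZVP//B3LYP-D3(BJ)/def2-SVP in the gas phase that comes to 22.7 kcal/mol.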